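`C/[C:7](=[CH:3]\O)[CH:4](C)[OH:8]`

With C3-O8 to be made and C4-O8 to be broken in `C/[C:7](=[CH:3]\O)[CH:4](C)[OH:8]>>C/[C:7]([CH:3](O)[OH:8])=[CH:4]\C`, what barrier does this step have, and where does it stand among steps of its class? A class here gathers steps in which the same bonds change; in this step a carbon-oxygen bond forms, a carbon-oxygen bond breaks, a carbon-carbon single bond becomes a double bond and a carbon-carbon double bond becomes a single bond; its fellow members are steps that start from one molecule, from two public data sets, recomputed here. Membership goes by the changing bonds and by which of them share an atom, not by what else the molecule bears; the largest member has 10 non-hydrogen atoms. The reactant `C/[C:7](=[CH:3]\O)[CH:4](C)[OH:8]` is an enol that bears a second hydroxyl group on its carbon chain. Three carbons of that chain react, C3, C7 and C4, and C7-C3 is the double bond among them. C3 bears a hydroxyl group and one hydrogen. The middle carbon C7 bears a methyl group and is joined to C4 by a single bond. C4 bears a methyl group, one hydrogen and the hydroxyl oxygen O8. That oxygen changes carbon across the chain: C3-O8 forms, C4-O8 breaks, C7-C3 drops to a single bond and C4-C7 rises to a double bond. At the saddle point the reacting atoms C3, C7, C4 and O8 form a ring of four atoms. The product `C/[CH:4]=[C:7](\C)[CH:3](O)[OH:8]` is a geminal diol: C3 now bears two hydroxyl groups and one hydrogen, and C4 bears its methyl group and one hydrogen on the new double bond to C7. Electronic energies in the gas phase, barriers from the minimum at the reactant end of the path; both levels on geometries from B3LYP-D3(BJ)/def2-SVP. This step's barrier reads 60.7 kcal/mol at B3LYP-D3(BJ)/def2-SVP and 60.4 kcal/mol at ωB97M-V/def2-TZVP, a move by -0.3 kcal/mol. The class's own record, 302 steps computed alike: a median move of +0.7 kcal/mol, eight of ten from -1.5 kcal/mol to +4.4 kcal/mol: this step lies inside that span. The allowance, 3.7 kcal/mol, is larger than the class's median move, +0.7 kcal/mol: on a next step of this class computed alike expect the barrier at ωB97M-V/def2-TZVP within 3.7 kcal/mol of the barrier at B3LYP-D3(BJ)/def2-SVP with the median added, as in eight of ten or more of these steps; on a single step the median may bring the sum nearer or take it further off. Taken as it is, this step's barrier at B3LYP-D3(BJ)/def2-SVP misses the one at ωB97M-V/def2-TZVP by 0.3 kcal/mol; with the median added it reads 61.4 kcal/mol and misses by 1.0 kcal/mol: within the allowance; for this one step adding the median widens the miss. This step is itself among the 302 steps counted.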